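In `C[C:8](C)=[N+:7]=[N-:2].C[C:5](C)=[CH:1]C1CC1>>C[C:8]1(C)[N:7]=[N:2][C:5](C)(C)[C@H:1]1C1CC1`, two methyl groups sit on the diazo carbon C8, a second pair of methyl groups sits on the alkene carbon C5, and the neighbouring alkene carbon C1 bears a hydrogen and a cyclopropyl ring. N2 is the terminal nitrogen of the diazo group, and N7 stands between N2 and C8.

The step drawn here, read from left to right, is a 1,3-dipolar cycloaddition of a diazo compound to an alkene.

Two bonds form, C8-C1 and N2-C5, and C1-C5 and C8-N7 each drop to a single bond. The product `C[C:8]1(C)[N:7]=[N:2][C:5](C)(C)[CH:1]1C1CC1` has a five-membered ring made of C8, N7, N2, C5 and C1, and the cyclopropyl ring stays on C1 as drawn.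

How high should the climb to this ring be? The forecaster judged the alkene to be electron rich rather than electron poor. It reasoned that the diazo partner would meet no strong donor-acceptor match there. The forecaster expected the methyl pairs on C5 and C8 to add to the barrier. The step as a whole should run clearly downhill. The forecaster reasoned that pi bonds would be traded for new sigma bonds and a nitrogen-nitrogen double bond. The forecaster thought that the diazo reactant would give up its own stabilisation.

For the energies that come next, unless the sentence names something else, read every energy as electronic energy at ωB97M-V/def2-TZVP on geometries from B3LYP-D3(BJ)/def2-SVP in the gas phase and every barrier as measured from the separated molecules. The saddle point lies at a barrier of 14.8 kcal/mol at ωB97M-V/def2-TZVP//B3LYP-D3(BJ)/def2-SVP in the gas phase, in electronic energy, above the separated molecules. As for this climb, the blind forecast of 19.0 kcal/mol for the barrier in electronic energy above the separated molecules at ωB97M-V/def2-TZVP//B3LYP-D3(BJ)/def2-SVP in the gas phase came out 4.2 kcal/mol too high.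

A second starting point exists, the complex that the two partners form. With that complex as the zero, the same saddle point carries a barrier of 20.5 kcal/mol at ωB97M-V/def2-TZVP//B3LYP-D3(BJ)/def2-SVP in the gas phase, in electronic energy, above the complex of the two partners. Counted from the complex of the two partners the barrier in electronic energy at B3LYP-D3(BJ)/def2-SVP in the gas phase is 7.1 kcal/mol higher than counted from the separated molecules. One caution: in a basis of this size each partner borrows the other's basis functions once the two are close, which lowers the complex and the transition state by a few kcal/mol against the separated molecules (basis-set superposition).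

The next thing to vary is the level of theory, on unchanged geometries. The barrier in electronic energy above the separated molecules in the gas phase, always with the saddle point and the minima on both sides as optimised at B3LYP-D3(BJ)/def2-SVP, comes to 11.8 kcal/mol at B3LYP-D3(BJ)/def2-SVP, 14.7 kcal/mol at B3LYP-D3(BJ)/def2-TZVP, 11.8 kcal/mol at PBE0-D3(BJ)/def2-SVP, 14.5 kcal/mol at ωB97X-D/def2-SVP and 14.8 kcal/mol at ωB97M-V/def2-TZVP. Going from B3LYP-D3(BJ)/def2-SVP to B3LYP-D3(BJ)/def2-TZVP//B3LYP-D3(BJ)/def2-SVP, in electronic energy in the gas phase, raises the barrier, counted from the separated molecules, by 2.9 kcal/mol. In the same comparison, going from B3LYP-D3(BJ)/def2-SVP to ωB97X-D/def2-SVP//B3LYP-D3(BJ)/def2-SVP, in electronic energy in the gas phase, raises the barrier, counted from the separated molecules, by 2.7 kcal/mol. The third comparison concerns the remaining functional: going from B3LYP-D3(BJ)/def2-SVP to PBE0-D3(BJ)/def2-SVP//B3LYP-D3(BJ)/def2-SVP, in electronic energy in the gas phase, moves the barrier, counted from the separated molecules, by 0.0 kcal/mol: the two values count as about the same.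

Continuum solvent is the last thing to vary on this saddle point. Going from the gas phase to a conductor-like polarizable continuum model of acetonitrile at B3LYP-D3(BJ)/def2-SVP, in electronic energy, raises the barrier, counted from the separated molecules, by 1.3 kcal/mol, and going from the gas phase to the SMD (solvation model based on density) continuum model of acetonitrile at B3LYP-D3(BJ)/def2-SVP, in electronic energy, raises the barrier, counted from the separated molecules, by 1.5 kcal/mol. For the second medium, going from the gas phase to a conductor-like polarizable continuum model of toluene at B3LYP-D3(BJ)/def2-SVP, in electronic energy, moves the barrier, counted from the separated molecules, by 0.8 kcal/mol: the two values count as about the same, and going from the gas phase to the SMD (solvation model based on density) continuum model of toluene at B3LYP-D3(BJ)/def2-SVP, in electronic energy, raises the barrier, counted from the separated molecules, by 1.4 kcal/mol.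

There remains the question of where the step leads, once the ring has closed. The path ends with a -37.8 kcal/mol reaction energy at ωB97M-V/def2-TZVP//B3LYP-D3(BJ)/def2-SVP in the gas phase, in electronic energy, between the minima at the two ends of the path. The geometry's own level returns a -27.8 kcal/mol reaction energy at B3LYP-D3(BJ)/def2-SVP in the gas phase, in electronic energy, between the minima at the two ends of the path. The separate molecules show a -43.5 kcal/mol reaction energy at ωB97M-V/def2-TZVP//B3LYP-D3(BJ)/def2-SVP in the gas phase, in electronic energy, between the separate, relaxed molecules of the two sides. The blind forecast of -31.0 kcal/mol for the reaction energy in electronic energy between the separate, relaxed molecules of the two sides at ωB97M-V/def2-TZVP//B3LYP-D3(BJ)/def2-SVP in the gas phase came out 12.5 kcal/mol too high.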